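A forecaster working from the drawing alone had the two structures, the bonds that change, the level and the medium in front of it. It saw no number of the calculation: no energy, no distance, no bond order. The step it faced is this one: `Fc1ccccc1[C:3]#[N+:8][S-:1].c1csc([CH:2]=[CH2:7])n1>>Fc1ccccc1[C:3]1=[N:8][S:1][CH2:7][C@H:2]1c1nccs1`.

As drawn, from left to right, this step is a 1,3-dipolar cycloaddition of a nitrile sulfide to an alkene.

Partner A is `Fc1ccccc1[C:3]#[N+:8][S-:1]`, which bears S1, C3 and N8, and partner B is `[CH2:7]=[CH:2]c1nccs1`, which bears C2 and C7. In partner A, C3 carries the benzene ring, whose fluorine stands on the ring carbon next to the point of attachment. C3 is drawn with a triple bond to N8, which bears the formal positive charge, and N8 is joined to S1, which bears the formal negative charge. In partner B, C2 carries the thiazole ring and is double-bonded to C7, a methylene end. Two bonds form, C3-C2 and S1-C7. The triple bond C3-N8 is drawn as a double bond in the product, and C2-C7 drops to a single bond. The product holds a five-membered ring made of sulfur, nitrogen and three carbons. The drawing leaves three things open: the height of the barrier above the complex of the two partners, the distances of the two forming bonds at the transition state, and the place of that transition state between the two ends of the path.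

On the barrier, the forecaster reasoned that a high-energy, short-lived dipole should have a low intrinsic barrier. It assumed that forming the complex had already paid the entropic penalty in large part. The forecaster inferred its figure for the barrier from these two thoughts. On the distances, the forecaster reasoned that large sulfur forms long bonds, so S1-C7 should stay well stretched at the saddle. The forecaster argued that C3-C2 has a much shorter final length, so that distance should be the shorter of the two at the saddle. The forecaster judged the step very exothermic, since a triple bond and a pi bond would become two strong bonds and a stable ring. It concluded that the transition state should be early, with both forming bonds still long relative to their product values.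

The calculation opens with the form of the path. The path runs in one stage, and the saddle point has a single imaginary frequency of 372i cm-1. Within that mode, C3-C2 makes up 70% of the stretching of the two forming bonds in the imaginary mode, and S1-C7 makes up 30% of the stretching of the two forming bonds in the imaginary mode.

Now the energies: energies are given in free energy (harmonic, 1 M) at ωB97M-V/def2-TZVP//B3LYP-D3(BJ)/def2-SVP in the gas phase, unless something else is named, and a barrier is counted from the complex of the two partners. Across the step the calculation places a -36.4 kcal/mol reaction energy in free energy (harmonic, 1 M) between the minima at the two ends of the path at ωB97M-V/def2-TZVP//B3LYP-D3(BJ)/def2-SVP in the gas phase. The climb to the saddle point comes next. Keeping the structures of the saddle point and of the minima on both sides as B3LYP-D3(BJ)/def2-SVP gave them, the barrier in free energy (harmonic, 1 M) above the complex of the two partners in the gas phase is 14.2 kcal/mol at B3LYP-D3(BJ)/def2-SVP, 14.8 kcal/mol at B3LYP-D3(BJ)/def2-TZVP, 17.3 kcal/mol at M06-2X/def2-TZVP, 12.1 kcal/mol at PBE0-D3(BJ)/def2-SVP and 15.3 kcal/mol at ωB97M-V/def2-TZVP. The blind forecast of 15.0 kcal/mol for the barrier in free energy (harmonic, 1 M) above the complex of the two partners at ωB97M-V/def2-TZVP//B3LYP-D3(BJ)/def2-SVP in the gas phase was 0.3 kcal/mol too low, which counts as a hit.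

The saddle point can also be taken apart into its two fragments, each bent into the shape it has there. The electronic distortion energy of partner A at B3LYP-D3(BJ)/def2-SVP in the gas phase, 17.7 kcal/mol, is larger than that of partner B, 6.2 kcal/mol. Set against that cost stands an electronic interaction energy of -23.3 kcal/mol between the two distorted partners at the transition state at B3LYP-D3(BJ)/def2-SVP in the gas phase.

The geometry of the same structure comes next. The optimised saddle point has a C3-C2 distance of 2.27 Å at the transition state. The forecast of 2.25 Å for C3-C2 was 0.02 Å too short, which counts as a hit. At the sulfur end, the structure has an S1-C7 distance of 2.53 Å. The forecast of 2.55 Å for S1-C7 was 0.02 Å too long, which counts as a hit. For comparison, the path ends with a C3-C2 distance of 1.53 Å at the product end of the path and an S1-C7 distance of 1.84 Å.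

Distances alone leave one question open, and bond orders address it: bond orders are Wiberg bond orders in the IAO basis and charges are IAO charges, at B3LYP-D3(BJ)/def2-SVP. The two bonds being made appear with a bond order of 0.27 for C3-C2 at the transition state and a bond order of 0.36 for S1-C7. The two multiple bonds of the partners appear with a bond order of 2.13 for C3-N8 and a bond order of 1.53 for C2-C7. How far have the forming bonds come? C3-C2 stands at 28% of its change in bond order, and S1-C7 stands at 36% of its change in bond order. On average the two forming bonds stand at 32% of their change in bond order. The blind forecast that the transition state would be early holds: the transition state is early.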